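The bonds to be made and broken can be read from `C[N:9]1[C:2](=[O:6])[C:4](=O)[C:5](Cl)=[C:1]1c1ccccc1Cl>>C/[N:9]=[C:1](\c1ccccc1Cl)[C:5](Cl)=[C:4]=O.[C-:2]#[O+:6]`: no new pair of atoms is joined, and N9-C2 and C2-C4 break. The reactant is a five-membered ring of one nitrogen and four carbons, with carbonyl groups on two neighbouring ring carbons. In this ring, C2 stands between N9 and C4 and bears the carbonyl oxygen O6, while C4 bears the second carbonyl oxygen. N9 carries a methyl group and is bonded to C1 on its other ring side. C1 carries an ortho-chlorophenyl group and is joined by the ring's one carbon-carbon double bond to C5, which bears a chlorine atom and links to C4. C2 departs with O6 as carbon monoxide, a separate small molecule in which C2-O6 rises to a triple bond. The other product is an open chain. In it, N9-C1 rises to a double bond, C5-C1 drops to a single bond, and C4-C5 rises to a double bond. C4 now bears two double bonds, one to C5 and one to its oxygen, and N9 now has only two neighbours, C1 and the methyl carbon. We have computed 37 reactions of this reaction's class ourselves and counted them into a card (the numbers of one class's reactions, counted together); as drawn, each of them is a loss of carbon monoxide from a pyrrole-2,3-dione to an imidoylketene; they all start from a 1-methylpyrrole-2,3-dione with an aryl or hetaryl group at position 5 and hydrogen, a methyl group or chlorine at position 4. Electronic energies throughout, at ωB97M-V/def2-TZVP//B3LYP-D3(BJ)/def2-SVP in the gas phase; barriers are measured from the minimum at the reactant end of the path. Half of the card's barriers lie under 47.3 kcal/mol, half over it; the middle eight tenths reach from 43.7 kcal/mol to 47.9 kcal/mol. On its own members, one left out at a time, the card's estimate errs by 0.9 kcal/mol on the mean and stays within two kcal/mol for 86% of them. Without this reaction in the count the card's median, its estimate, is 47.3 kcal/mol. 47.3 kcal/mol is the barrier from this reaction's own calculation. Among the card's barriers this one lies inside the span that holds eight of ten. The estimate came out exactly right, to the tenth; the card's mean error is 0.9 kcal/mol. At the saddle point, eight of ten of the card's reactions show N9-C2 at 2.08 Å to 2.16 Å; estimate 2.11 Å, calculation 2.16 Å; eight of ten of the card's reactions show C2-C4 at 2.27 Å to 2.31 Å; estimate 2.29 Å, calculation 2.32 Å.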